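Notes to self on the amino shift in `[NH2:1][C:5](=[O:3])/[C:8](O)=[CH:7]/O`. Start with what sits where. N1 is an amino group bonded to C5, the carbonyl carbon, which also carries O3. C5 is joined to C8, which bears a hydroxyl group, and C8 is double-bonded to C7, which bears the other hydroxyl group and one hydrogen. The product is `NC(O)C(O)=C=O`. The whole labelled step is `O/[CH:7]=[C:8](\O)[C:5](=[O:3])[NH2:1]>>O[CH:7]([C:8](O)=[C:5]=[O:3])[NH2:1]`.

Reading the two drawings against each other: N1-C7 forms and C5-N1 breaks. C8-C7 drops to a single bond and C5-C8 rises to a double bond, so C5 ends up doubly bonded on both sides. Both hydroxyl groups stay where they are, and no hydrogen changes place. The reacting atoms N1, C5, C8 and C7 make a ring of four atoms at the transition state.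

What would one guess from the drawings alone? The forecaster reasoned that the lone pair on nitrogen would reach for C7 in a conjugate-addition manner. It expected a phase of bond making at C7, and it expected the bond to C5 to give way only in a second phase as the cumulated double bonds set in. The forecaster judged that giving up the amide for a ketene should cost a lot of energy, so it expected the transition state to sit late. The forecaster held that a shift across so short a chain would be geometrically awkward, and it expected a high barrier on those grounds.

Now walk the path. Conventions for these notes: energies are given in electronic energy at B3LYP-D3(BJ)/def2-SVP in the gas phase, unless something else is named, and a barrier is counted from the minimum at the reactant end of the path. Also, by bond order is meant the Wiberg bond order in the IAO basis, by charge the IAO charge.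

The thing to watch is nitrogen between its two carbons. Near the reactant side of the stretch the calculation gives this placement: 24% into the stretch of the path in which the bonds change, the electronic energy at B3LYP-D3(BJ)/def2-SVP in the gas phase stands at 45.2 kcal/mol above the minimum at the reactant end of the path; N1-C7 is 2.26 Å long (bond order 0.13), C5-N1 is 1.45 Å long (1.00).

Next question: where is the top? The calculation puts it so that the transition state lies at 44% of the stretch of the path in which the bonds change. On its position, the blind forecast that the transition state would be late does not hold: judged by how far the bond changes have come, the transition state is central.

How high is it? The calculation gives a barrier of 59.8 kcal/mol in electronic energy above the minimum at the reactant end of the path at B3LYP-D3(BJ)/def2-SVP in the gas phase. A single-point check on the same geometry gives a barrier of 59.9 kcal/mol in electronic energy above the minimum at the reactant end of the path at ωB97M-V/def2-TZVP//B3LYP-D3(BJ)/def2-SVP in the gas phase. On the height, the blind forecast of 46.0 kcal/mol for the barrier in electronic energy above the minimum at the reactant end of the path at B3LYP-D3(BJ)/def2-SVP in the gas phase came out 13.8 kcal/mol too low.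

Past the top, look again at the same two distances from nitrogen. On the product side the calculation finds that 75% into the stretch of the path in which the bonds change, the electronic energy at B3LYP-D3(BJ)/def2-SVP in the gas phase stands at 47.1 kcal/mol above the minimum at the reactant end of the path; N1-C7 is 1.49 Å long (bond order 0.93), C5-N1 is 2.00 Å long (0.33).

Do the two bonds to nitrogen change one by one? The calculation says that N1-C7 is half changed at 45% of the stretch of the path in which the bonds change, and that C5-N1 is half changed at 58% of that stretch. On the sequence, the blind forecast that N1-C7 would change before C5-N1 along the path has the numbers leaning in its favour: they put N1-C7 ahead, though not by enough on every measure for a firm call. On the shape of the path, the forecast that the path would run in two stages does not hold: the path has a single stage.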